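`N[c:4]1[n:2][cH:8][cH:6][o:3]1`

Look at the ring of atoms in which the bonds change, because everything today happens inside it. At the transition state the reacting atoms form a ring of six atoms: O3, C4, N2, C8, H8 and C6. You start from `N[c:4]1[n:2][cH:8][cH:6][o:3]1`, a ring of five atoms as drawn, with an amino group on C4. You end at `N[C:4]([N:2]=[C:8]=[CH2:6])=[O:3]`, an open chain.

What must happen to get from one to the other? Read it off the two drawings. C6-O3 breaks, and that opens the ring. C8-H8 breaks and C6-H8 forms, so the hydrogen moves from one carbon to its neighbour. Around these, N2-C8 rises to a double bond, C4-O3 rises to a double bond, and C4-N2 drops to a single bond. The amino group on C4 keeps its place throughout.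

That leaves you with three questions. Do the ring opening and the hydrogen shift happen as one event or one after the other? Where along the way does the transition state lie? And how high is the barrier?

Two conventions, then we walk. On the bonding side, the charges are IAO charges and the bond orders are of Wiberg's kind, in the IAO basis. On the energy side, energies are given in electronic energy at B3LYP-D3(BJ)/def2-SVP in the gas phase, unless something else is named, and a barrier is counted from the minimum at the reactant end of the path.

Begin near the reactant end and look at three things: the distance from H8 to the carbon it is leaving, the distance from H8 to the carbon it is heading for, and the ring bond to oxygen. In the calculation, 2% into the stretch of the path in which the bonds change, the electronic energy at B3LYP-D3(BJ)/def2-SVP in the gas phase stands at 17.0 kcal/mol above the minimum at the reactant end of the path; C6-H8 is 2.19 Å long (bond order 0.00), C8-H8 is 1.09 Å long (0.93), C6-O3 is 1.62 Å long (0.88).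

Now move on to the middle of the stretch. Keep your eye on the same three bonds and ask yourself which of them has a different length and bond order now. At this place, 50% into that stretch the energy stands at 65.4 kcal/mol; C6-H8 is 2.01 Å long (bond order 0.05), C8-H8 is 1.12 Å long (0.85), C6-O3 is 2.48 Å long (0.31). Compare the two sets of values for yourself, bond by bond.

Which bond goes first, then? As for the sequence, along the path C6-O3 changes before C6-H8. And the bond that holds the hydrogen at the start? Here along the path C8-H8 lags behind C6-O3. Does that make two separate events with a resting place between them? The computed profile settles it: the path runs in one stage.

Where is the top? You find that the transition state comes at 75% of the stretch of the path in which the bonds change. How do the three bonds stand there? At that place, 75% into the stretch of the path in which the bonds change, the electronic energy at B3LYP-D3(BJ)/def2-SVP in the gas phase stands at 72.8 kcal/mol above the minimum at the reactant end of the path; C6-H8 is 1.64 Å long (bond order 0.23), C8-H8 is 1.18 Å long (0.66), C6-O3 is 2.86 Å long (0.09).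

That brings you to the height. The path itself has a barrier of 72.8 kcal/mol in electronic energy above the minimum at the reactant end of the path at B3LYP-D3(BJ)/def2-SVP in the gas phase. A second treatment of the energy on the same geometries yields a barrier of 74.2 kcal/mol in electronic energy above the minimum at the reactant end of the path at ωB97M-V/def2-TZVP//B3LYP-D3(BJ)/def2-SVP in the gas phase.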